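Start where nothing has happened yet. One partner is `[CH2:2]=[N+:3]=[N-:1]`, a chain of three heavy atoms: the methylene carbon C2, the central nitrogen N3 with a formal positive charge, and the terminal nitrogen N1 with a formal negative charge. The other partner is `CC(=O)[C:4]1=[CH:5]C(=O)C=CC1=O`, a six-membered ring of carbons with two ring carbonyl groups and two ring double bonds. One of those double bonds, C4-C5, is set apart by its substituents. C4 carries an acetyl group and has no hydrogen. C5 carries a hydrogen. Each of the two atoms is also attached to one of the ring carbonyl carbons.

The product is `CC(=O)[C@:4]12C(=O)C=CC(=O)[C@H:5]1[N:1]=[N:3][CH2:2]2`. Reading it against the starting materials gives the list of what must happen. C2-C4 forms and N1-C5 forms, so the three-atom chain is stitched across the ring double bond. C4-C5 drops to a single bond. C2-N3 drops to a single bond as well. The result as drawn is a new five-membered ring fused to the old six-membered one, with C4 now a carbon bearing four carbon neighbours and C5 still holding its hydrogen. At the transition state the reacting atoms form a ring of five atoms, and a carbonyl group conjugated with the reacting C4-C5 double bond is turned s-cis to that bond.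

That leaves the questions a drawing leaves open. How high is the climb? Where along the way does the top lie? Do the bond changes come in one go, or in separate stages? And where do the two new bonds stand at given points of the way?

Two conventions are needed for what comes next. For the bonds, by bond order is meant the Wiberg bond order in the IAO basis, by charge the IAO charge. For the heights, energies are given in electronic energy at B3LYP-D3(BJ)/def2-SVP in the gas phase, unless something else is named, and a barrier is counted from the complex of the two partners.

Look at the two gaps that have to close, carbon to carbon and nitrogen to carbon, close to the reactant end of the path: at 2% of the stretch of the path in which the bonds change the electronic energy at B3LYP-D3(BJ)/def2-SVP in the gas phase is 3.6 kcal/mol above the complex of the two partners, with C2-C4 at 2.68 Å (bond order 0.07), N1-C5 at 2.58 Å (0.08).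

The next thing to ask is where the top of the hill lies. In the calculation, the transition state lies at 43% of the stretch of the path in which the bonds change. Judged by how far the bond changes have come, the transition state is early. The computed height of that top is a barrier in electronic energy above the complex of the two partners at B3LYP-D3(BJ)/def2-SVP in the gas phase that comes to 12.1 kcal/mol. A second energy evaluation on the same geometries yields a barrier in electronic energy above the complex of the two partners at ωB97M-V/def2-TZVP//B3LYP-D3(BJ)/def2-SVP in the gas phase that comes to 12.2 kcal/mol.

Then the matter of stages. The computed profile says that along the path the bonds change in one stage.

What remains is each new bond taken by itself. For the carbon-carbon link, C2-C4 is half changed at 50% of the stretch of the path in which the bonds change. For the nitrogen-carbon link, N1-C5 is half changed at 58% of that stretch.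

Finally, go past the top and look once more at the same two gaps and at the energy there: at 50% of the stretch of the path in which the bonds change the electronic energy at B3LYP-D3(BJ)/def2-SVP in the gas phase is 11.6 kcal/mol above the complex of the two partners, with C2-C4 at 2.08 Å (bond order 0.47), N1-C5 at 2.14 Å (0.40).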